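At the reactant end of the path, before any bond has started to change, stand two separate molecules, and the reaction as drawn joins them: `C[C:1](C)=[S+:4][O-:2].C[Si](C)(C)C[C:9]#[CH:7]>>C[Si](C)(C)C[C:9]1=[CH:7][C:1](C)(C)[S:4][O:2]1`. As drawn, from left to right, this step is a 1,3-dipolar cycloaddition of a sulfine (a thiocarbonyl oxide) to an alkyne.

The sulfine `C[C:1](C)=[S+:4][O-:2]` is the three-atom component. Its central atom is S4, which carries the formal positive charge. S4 is double-bonded to C1 and single-bonded to O2, and O2 carries the formal negative charge. C1 bears two methyl groups and no hydrogen. The alkyne `C[Si](C)(C)C[C:9]#[CH:7]` is the two-atom component, and its triple bond joins C7 and C9. C7 is the terminal carbon and bears one hydrogen. C9 bears a methylene group, and that methylene group carries a silicon atom with three methyl groups on it. The silicon thus stands one atom removed from C9, and the trimethylsilylmethyl group is the one substituent that the alkyne brings to the reacting atoms.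

The drawing also fixes how the ends are paired. The carbon with the two methyl groups meets the carbon with the hydrogen, and the oxygen meets the carbon with the methylene group. Two bonds form: C1-C7 and O2-C9. C1-S4 drops to a single bond, and C7-C9 drops to a double bond. No bond breaks as drawn, and S4 and O2 are joined by one line in both drawings.

The product is `C[Si](C)(C)C[C:9]1=[CH:7][C:1](C)(C)[S:4][O:2]1`. Its ring has five atoms: O2, S4, C1, C7 and C9. The formal charges on S4 and O2 are gone. C1 now carries its two methyl groups, S4 and C7. C7 still bears its hydrogen and is double-bonded to C9. C9 carries O2 and the methylene group with the silicon atom, which stands outside the ring as a side chain.

These drawings give the connections at the two ends of the path and say nothing of what lies between them. At the saddle point, the reacting atoms form a ring of five atoms.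

Counted from the complex of the two partners, the energies are electronic, at B3LYP-D3(BJ)/def2-SVP in the gas phase; how far a bond has come is measured by the share made of its change in Wiberg bond order from end to end of the path. This step's barrier is 22.2 kcal/mol and its reaction energy -49.6 kcal/mol. The saddle point has C1-C7 at 2.12 Å (bond order 0.38) and O2-C9 at 2.34 Å (bond order 0.22). 30%: so far, on the mean, the two forming bonds have come at the saddle point; over 405 steps of the class, computed alike, the median is 30%, and the middle eight tenths run from 28% to 31%: this step lies at that median. Of these steps the half with a reaction energy of -57.5 kcal/mol or under has its saddle points at a median of 29%, the other half at 30%: within a point of each other: in this class the two halves do not part; this step is of the less downhill half. Three classes computed alike, in the order of their median reaction energies, each with that median and with the median of how far the bonds have come at its saddle points: this step's own class, 405 steps: -57.5 kcal/mol, 30%; 174 steps of the kind a 6 pi electrocyclic ring closure: -22.7 kcal/mol, 40%; 67 steps of the kind a [1,7]-sigmatropic hydrogen shift: -3.7 kcal/mol, 49%. Within 2 points of the median of this step's class: there lie eight of ten or more of its steps, and so much a next step of the class has to allow for. Oxidised sulfur needs a larger basis than def2-SVP. With the geometries unchanged, a better level, ωB97M-V/def2-TZVP, gives this step a barrier of 28.8 kcal/mol and a reaction energy of -42.7 kcal/mol. At ωB97M-V/def2-TZVP the median reaction energy for this step's class would be about -50 kcal/mol in place of -57.5 kcal/mol.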